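`[H]/N=[C:8](/[C:2](=C)O)[NH:7]C=O`

The ring of reacting atoms at the saddle point has four members: C2, C8, N7 and H7. The labelled step is `[H]/N=[C:8](/[C:2](=C)O)[NH:7]C=O>>C=[CH:2]O.N=[C:8]=[N:7]C=O`. This step is classed by the bonds that change in it: a carbon-hydrogen bond forms, a carbon-carbon bond breaks, a hydrogen-nitrogen bond breaks and a carbon-nitrogen single bond becomes a double bond; the other members are steps that start from one molecule, taken from two public data sets and computed anew, that share this pattern. Membership goes by the changing bonds and by which of them share an atom, not by what else the molecule bears; the largest member has 9 non-hydrogen atoms.

For my own notes, start with the reactant: one open-chain molecule built round C8. C8 has three neighbours: C2 and N7 by single bonds, and a second nitrogen, bearing one hydrogen, by a double bond. That carbon with its two nitrogens is an amidine unit, formylated at N7. C2 is an enol carbon: it bears a hydroxyl group, a methylene end joined by a double bond, and C8. N7 bears H7, the formyl group and C8.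

Now the changes. The C2-H7 bond forms and N7-H7 breaks. C8-C2 breaks, and the one molecule comes apart into two. N7-C8 rises to a double bond.

One product is vinyl alcohol, with the former H7 on C2 in the place that C8 held. The other is a formyl carbodiimide: C8 now bears its two nitrogens alone, each by a double bond, and N7 bears no hydrogen.

Both barriers count from the minimum at the reactant end of the path, at B3LYP-D3(BJ)/def2-SVP in the gas phase, with geometries and harmonic frequencies of that level; in this class one molecule passes through the saddle point. The energy that vibrations keep at absolute zero, the zero-point energy, differs between starting point and saddle point: that difference is added to the electronic barrier. This step's barrier goes from 85.5 kcal/mol in electronic energy to 79.5 kcal/mol with zero-point energy: by -6.0 kcal/mol. -5.1 kcal/mol is the median correction over 163 of the class's steps, and -6.6 kcal/mol to -3.5 kcal/mol holds four in five of them; the step told here lies inside that range. For a further step of the class: its electronic barrier less 5.1 kcal/mol, margin 1.6 kcal/mol: enough in at least four of five counted steps. 85.5 kcal/mol less 5.1 kcal/mol leaves 80.4 kcal/mol; computed: 79.5 kcal/mol; the gap, 0.9 kcal/mol, lies inside the margin.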